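`[H]/N=[C:4](\[C:1](C)=[CH2:9])[NH:6]C`

Let us start at the board with the ring in which the bonds change: at the saddle point the reacting atoms N6, C4, C1 and C9 form a ring of four atoms. Here is the step as drawn, `[H]/N=[C:4](\[C:1](C)=[CH2:9])[NH:6]C>>[H]/N=[C:4]1\[C-:1](C)[CH2:9][N@@H+:6]1C`. In the reactant `[H]/N=[C:4](\[C:1](C)=[CH2:9])[NH:6]C` the carbon C4 carries three things: the imine nitrogen, the methylamino nitrogen N6, and the carbon C1. C1 in turn holds a methyl group and is doubly bonded to the methylene end C9. So N6 and C9 are the two ends of a chain of four atoms, and they are unbonded at the start.

In the product `[H]/N=[C:4]1\[C-:1](C)[CH2:9][N@@H+:6]1C` that chain is closed. N6-C9 forms, and C1-C9 drops to a single bond. As drawn, N6 now bears a formal positive charge and still holds its hydrogen and its methyl group, and C1 bears a formal negative charge. The imine on C4 is drawn unchanged on both sides.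

The saddle point and the minima on both sides of it are optimised at B3LYP-D3(BJ)/def2-SVP, and every other level we write down is a single point on those geometries.

What do we want to know? How high is the climb to this closure at the geometry's own level? What does each of the other levels make of the same climb? And which way, and by how much, does the number move against the first one?

Before any number goes on the board, the convention: energies are given in electronic energy at B3LYP-D3(BJ)/def2-SVP in the gas phase, unless something else is named, and a barrier is counted from the minimum at the reactant end of the path.

For the climb itself the calculation gives a 59.8 kcal/mol barrier in electronic energy above the minimum at the reactant end of the path at B3LYP-D3(BJ)/def2-SVP in the gas phase. Now the same functional stripped of its added term, then the two other functionals: on the geometries optimised at B3LYP-D3(BJ)/def2-SVP, the saddle point's and those of the minima on both sides, the barrier in electronic energy above the minimum at the reactant end of the path in the gas phase comes to 59.5 kcal/mol at B3LYP/def2-SVP, 62.4 kcal/mol at M06-2X/def2-TZVP, 61.7 kcal/mol at ωB97M-V/def2-TZVP and 59.8 kcal/mol at B3LYP-D3(BJ)/def2-SVP.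

The energy between the two ends gets its own corner of the board. The calculation gives a reaction energy of 45.1 kcal/mol in electronic energy between the minima at the two ends of the path at B3LYP-D3(BJ)/def2-SVP in the gas phase. Then comes a reaction energy of 44.7 kcal/mol in electronic energy between the minima at the two ends of the path at B3LYP/def2-SVP//B3LYP-D3(BJ)/def2-SVP in the gas phase. The third line is a reaction energy of 43.7 kcal/mol in electronic energy between the minima at the two ends of the path at M06-2X/def2-TZVP//B3LYP-D3(BJ)/def2-SVP in the gas phase. The fourth is a reaction energy of 44.2 kcal/mol in electronic energy between the minima at the two ends of the path at ωB97M-V/def2-TZVP//B3LYP-D3(BJ)/def2-SVP in the gas phase.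

Now the shifts, in the same order of levels. By the calculation, at B3LYP-D3(BJ)/def2-SVP, in electronic energy, the D3(BJ) dispersion term moves the barrier, counted from the minimum at the reactant end of the path, by 0.3 kcal/mol, which counts as about the same. Next, going from B3LYP-D3(BJ)/def2-SVP to M06-2X/def2-TZVP//B3LYP-D3(BJ)/def2-SVP, in electronic energy in the gas phase, raises the barrier, counted from the minimum at the reactant end of the path, by 2.6 kcal/mol. And then, going from B3LYP-D3(BJ)/def2-SVP to ωB97M-V/def2-TZVP//B3LYP-D3(BJ)/def2-SVP, in electronic energy in the gas phase, raises the barrier, counted from the minimum at the reactant end of the path, by 1.9 kcal/mol.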